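We begin with what stays put on both sides of the step: the fluorine on the arene, the amide arm, its cyclohexane ring and the cyanomethyl amide at its end. Here is the step on our board: `[Au+:2]<-1(<-[C:5](c2c([NH2:4])c(F)cc(C(=O)NC3(C(=O)NCC#N)CCCCC3)c2)#[C:3]1C)<-[P:1](c1ccccc1)(c1ccccc1)c1ccccc1>>[Au:2](<-[P:1](c1ccccc1)(c1ccccc1)c1ccccc1)[C:5]1=[C:3](C)[NH2+:4]c2c1cc(cc2F)C(=O)NC1(C(NCC#N)=O)CCCCC1`. At the start Au2 carries triphenylphosphine, and the alkyne C5-C3 sits on the metal side-on, with C5 on the arene and a methyl group on C3. The amine N4 stands on the ring carbon beside the one holding C5. What happens here is the attack of an ortho heteroatom on an aryl alkyne bound to gold. As the drawing has it, C3-N4 forms while Au2-C3 breaks. OrbMol v2 (a neural network potential) yielded both energies and geometries. In the final drawing, N4 and C3 belong to a new ring fused to the arene, C5 holds the gold, and N4 carries two hydrogens and the charge.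

The forecaster was given the drawing, the kind of step, the method and a note on the starting form, and no number. The forecaster pictured the cationic gold gripping the alkyne side-on, with the strong phosphorus donor opposite pushing the metal toward a slipped, vinyl-like hold on C5, which left C3, helped by its methyl group, as the electrophilic site. Bending the alkyne within the tight new ring, rather than any bulk on the phosphine, seemed to set much of the barrier. It judged N4 a weak nucleophile, its electrons partly spread into the arene and drained further by the fluorine and the amide. It reasoned that, with nothing to remove a proton in the gas phase, the product had to keep a localised ammonium centre, which offset much of the gain from the new carbon-nitrogen bond and the strong gold-vinyl bond at C5. From this it expected mild exothermicity and a moderate barrier. The forecaster then placed the saddle point central to slightly late, with the bond between C3 and N4 still clearly stretched and the metal already largely slid onto C5.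

Now we open the calculation. OrbMol v2 was fitted to ωB97M-V/def2-TZVPD; a small network trained at this level on like steps corrected its electronic energies. The system is a singly charged cation, treated without a counterion. Gas-phase electronic energy is meant, measured from the first minimum. The step asks for a climb of 16.3 kcal/mol to the saddle point. A single starting conformer lies behind the barrier. The guess of 17.0 kcal/mol for the barrier was 0.7 kcal/mol too high. Counted from the start, the final form is 1.3 kcal/mol lower. For end minus start the forecast was -5.0 kcal/mol, 3.7 kcal/mol too low. The electronic energies hold no zero-point energy. Only this step of the cycle was calculated.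

We now write the geometry on the board. C3-N4 is 2.32 Å at the transition state and 1.53 Å in the second minimum. The guess for C3-N4 in the transition structure, 1.95 Å, was 0.37 Å too short. At the transition state Au2-C3 measures 2.83 Å; it is 2.30 Å in the first minimum and 3.11 Å in the second minimum. The forecast of 2.80 Å for Au2-C3 at the saddle turned out 0.03 Å too short. Au2-C5 moves from 2.28 Å through 2.11 Å at the transition state to 2.07 Å. C5-C3 reads 1.26 Å at the saddle point, against 1.23 Å in the first minimum and 1.33 Å in the second minimum. The angle Au2-C5-C3 goes from 76° in the first minimum to 112° in the transition structure and to 131° in the second minimum. The angle P1-Au2-C5 is 171° at the saddle and 173° in the second minimum.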